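In `C[Se:6]CC#N.Clc1ccc([C:4](=[O:7])[O:8][OH:5])cc1>>C[Se@:6](CC#N)=[O:5].Clc1ccc([C:4]([OH:7])=[O:8])cc1`, Se6-O5 and H5-O7 have to form, and O5-H5 and O5-O8 have to break. That makes four bonds to track. O5 leaves O8 for Se6. H5 leaves O5 for O7. The step drawn here, read from left to right, is an oxidation of a selenide to the selenoxide by a peracid.

Now I want one number for this step, and I can see at once that the request is loose. There is a single saddle point, but how high is the barrier? Which kind of energy do I quote? From which starting point do I count? I take these in turn and settle each one before moving on.

I need a convention before any height. Unless something else is named, an energy here is an electronic energy at ωB97M-V/def2-TZVP on geometries from B3LYP-D3(BJ)/def2-SVP in the gas phase, and a barrier is counted from the separated molecules. My anchor is a barrier of 14.2 kcal/mol at ωB97M-V/def2-TZVP//B3LYP-D3(BJ)/def2-SVP in the gas phase, in electronic energy, above the separated molecules.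

I keep the separated molecules as my zero for the whole ladder of energies, and I go one rung at a time. The next rung holds a barrier of 13.6 kcal/mol at ωB97M-V/def2-TZVP//B3LYP-D3(BJ)/def2-SVP in the gas phase, in electronic energy with zero-point energy, above the separated molecules. One rung on, I write down a barrier of 13.8 kcal/mol at ωB97M-V/def2-TZVP//B3LYP-D3(BJ)/def2-SVP in the gas phase, in enthalpy, above the separated molecules.

Then comes the quantity a rate depends on. The free energy of activation is the gap in free energy between the saddle point and the state the count starts from. My entry here is a barrier of 24.1 kcal/mol at ωB97M-V/def2-TZVP//B3LYP-D3(BJ)/def2-SVP in the gas phase, in free energy (harmonic, 1 atm), above the separated molecules. I treat the low modes differently and note a barrier of 26.4 kcal/mol at ωB97M-V/def2-TZVP//B3LYP-D3(BJ)/def2-SVP in the gas phase, in free energy (low modes after Grimme, 1 atm), above the separated molecules.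

The standard state is my last rung. The calculation places a barrier of 22.2 kcal/mol at ωB97M-V/def2-TZVP//B3LYP-D3(BJ)/def2-SVP in the gas phase, in free energy (harmonic, 1 M), above the separated molecules. With the low modes handled as on the rung before, I note a barrier of 24.5 kcal/mol at ωB97M-V/def2-TZVP//B3LYP-D3(BJ)/def2-SVP in the gas phase, in free energy (low modes after Grimme, 1 M), above the separated molecules.

That leaves the zero itself. The two molecules can meet and form a complex, and that complex is the minimum at the reactant end of the path. I move my zero there and write a barrier of 19.7 kcal/mol at ωB97M-V/def2-TZVP//B3LYP-D3(BJ)/def2-SVP in the gas phase, in electronic energy, above the complex of the two partners. Beside it I put a barrier of 20.0 kcal/mol at ωB97M-V/def2-TZVP//B3LYP-D3(BJ)/def2-SVP in the gas phase, in free energy (harmonic, 1 M), above the complex of the two partners.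

How far apart do these two zeros lie? Counted from the complex of the two partners the barrier in electronic energy at B3LYP-D3(BJ)/def2-SVP in the gas phase is 8.7 kcal/mol higher than counted from the separated molecules. One caution: in a basis of this size each partner borrows the other's basis functions once the two are close, which lowers the complex and the transition state by a few kcal/mol against the separated molecules (basis-set superposition).

Now I turn to where the step leads. The step has a reaction energy of -40.7 kcal/mol at B3LYP-D3(BJ)/def2-SVP in the gas phase, in electronic energy, between the minima at the two ends of the path. It also has a reaction energy of -42.8 kcal/mol at ωB97M-V/def2-TZVP//B3LYP-D3(BJ)/def2-SVP in the gas phase, in electronic energy, between the minima at the two ends of the path.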